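What do the drawn structures alone tell? The reactant `[H]/[N:4]=[C:3](\N)[N:7]1C(=C)[CH:2]1[OH:6]` holds a three-membered ring made of N7, C2 and a carbon that carries an exocyclic methylene group. C2 bears a hydroxyl group, O6 with H6. N7 carries an amidine unit outside the ring: C3 is joined to N7, to an amino group and, by a double bond, to the imine nitrogen N4, which has one hydrogen of its own.

What has to change to reach the product `C=C([N:7]=[C:3](N)[NH2:4])[CH:2]=[O:6]`? H6 moves from oxygen to nitrogen: O6-H6 breaks and N4-H6 forms. C2-N7 breaks, and with it the three-membered ring is opened. C2-O6 rises to a double bond and leaves an aldehyde group next to the methylene carbon. C3-N7 rises to a double bond, and C3-N4 drops to a single bond. At the saddle point the reacting atoms N4, C3, N7, C2, O6 and H6 form a ring of six atoms.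

What must be settled before any energy is quoted? The convention, and it is this: what follows is electronic energy at B3LYP-D3(BJ)/def2-SVP in the gas phase wherever nothing else is named, with each barrier counted from the minimum at the reactant end of the path. The saddle point and the minima on both sides of it were optimised at B3LYP-D3(BJ)/def2-SVP, and every other level enters as a single point on those geometries.

How high is the barrier at the level of the optimisation, and how high at each of the other three levels? According to the calculation, the barrier in electronic energy above the minimum at the reactant end of the path in the gas phase, always with the saddle point and the minima on both sides as optimised at B3LYP-D3(BJ)/def2-SVP, comes to 2.2 kcal/mol at B3LYP-D3(BJ)/def2-SVP, 2.4 kcal/mol at B3LYP/def2-SVP, 4.9 kcal/mol at M06-2X/def2-TZVP and 3.9 kcal/mol at ωB97M-V/def2-TZVP.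

How much energy separates the two ends of the path? At the level of the optimisation the calculation gives a -37.9 kcal/mol reaction energy in electronic energy between the minima at the two ends of the path at B3LYP-D3(BJ)/def2-SVP in the gas phase. The next level in the row gives a -37.9 kcal/mol reaction energy in electronic energy between the minima at the two ends of the path at B3LYP/def2-SVP//B3LYP-D3(BJ)/def2-SVP in the gas phase. After it comes a -32.5 kcal/mol reaction energy in electronic energy between the minima at the two ends of the path at M06-2X/def2-TZVP//B3LYP-D3(BJ)/def2-SVP in the gas phase. The row ends with a -34.6 kcal/mol reaction energy in electronic energy between the minima at the two ends of the path at ωB97M-V/def2-TZVP//B3LYP-D3(BJ)/def2-SVP in the gas phase.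

How much does the barrier move when only the level is exchanged? The levels are taken in the same order as above. For the opening change of level, going from B3LYP-D3(BJ)/def2-SVP to B3LYP/def2-SVP//B3LYP-D3(BJ)/def2-SVP, in electronic energy in the gas phase, moves the barrier, counted from the minimum at the reactant end of the path, by 0.1 kcal/mol, which counts as about the same. For the second, going from B3LYP-D3(BJ)/def2-SVP to M06-2X/def2-TZVP//B3LYP-D3(BJ)/def2-SVP, in electronic energy in the gas phase, raises the barrier, counted from the minimum at the reactant end of the path, by 2.7 kcal/mol. For the third, going from B3LYP-D3(BJ)/def2-SVP to ωB97M-V/def2-TZVP//B3LYP-D3(BJ)/def2-SVP, in electronic energy in the gas phase, raises the barrier, counted from the minimum at the reactant end of the path, by 1.6 kcal/mol.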